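I start with the drawing. `C/[N:5]=[N+:4](\C)[N-:3]C(=O)C(F)(F)F` is a chain of three nitrogens. N3 carries the trifluoroacetyl group and the formal minus charge. N4 carries a methyl group and the formal plus charge. N5 carries a methyl group and a double bond to N4. The other molecule is `Br[C:2]#[CH:6]`. The bromine sits on C2, a hydrogen sits on C6, and a triple bond joins the two carbons.

The two ends of the chain can meet the two carbons in two ways. Path 1 is `C/[N:5]=[N+:4](\C)[N-:3]C(=O)C(F)(F)F.Br[C:2]#[CH:6]>>C[N:5]1[N:4](C)[N:3](C(=O)C(F)(F)F)[C:2](Br)=[CH:6]1`. Here N5-C6 forms and N3-C2 forms. The bromine carbon ends up next to the nitrogen with the trifluoroacetyl group. Path 2 is `C/[N:5]=[N+:4](\C)[N-:3]C(=O)C(F)(F)F.Br[C:2]#[CH:6]>>C[N:5]1[N:4](C)[N:3](C(=O)C(F)(F)F)[CH:6]=[C:2]1Br`. Here N5-C2 forms and N3-C6 forms. The bromine carbon ends up next to the nitrogen with the methyl group. Both products are five-membered rings. That is the fork.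

What should one expect from these structures? The forecaster reasoned that the trifluoroacetyl group would pull the negative charge of N3 into its carbonyl. It reasoned that N3 would remain a moderately nucleophilic end. The forecaster thought that the bromine would donate lone-pair density into the triple bond and push the larger accepting orbital coefficient onto C6, a premise that is probably mistaken, as such donation usually puts that coefficient on C2. The forecaster expected from that premise that N3 would seek out C6. The forecaster judged that the trifluoroacetyl group and the bromine would get in each other's way on path 1, whereas the small methyl on N5 would sit beside the bromine on path 2. The forecaster argued that both lines of thought would point the same way. The forecaster expected that path 2 would have the lower barrier, and it guessed a size for the gap.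

Now I need energies. Energies are given in electronic energy at ωB97M-V/def2-TZVP//B3LYP-D3(BJ)/def2-SVP in the gas phase, unless something else is named, and a barrier is counted from the separated molecules. On the two barriers, the blind forecast that path 2 would have the lower barrier holds: the barrier in electronic energy above the separated molecules at ωB97M-V/def2-TZVP//B3LYP-D3(BJ)/def2-SVP in the gas phase on path 1, 13.6 kcal/mol, is higher than that on path 2, 11.9 kcal/mol. Now the size of the gap: the blind forecast of 2.0 kcal/mol for the gap by which path 2 would lie below the other, both barriers taken in electronic energy above the separated molecules at ωB97M-V/def2-TZVP//B3LYP-D3(BJ)/def2-SVP in the gas phase, came out 0.3 kcal/mol too large, which counts as a hit. I write the gap down plainly. The barrier in electronic energy above the separated molecules at ωB97M-V/def2-TZVP//B3LYP-D3(BJ)/def2-SVP in the gas phase of path 2 lies 1.7 kcal/mol below that of path 1. I commit to the ranking: path 2 is favoured over path 1, of the paths computed.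

Next I go to the geometries. I take path 1 and measure its two forming bonds. N3-C2 at the transition state of path 1, 2.28 Å, is longer than N5-C6, 2.10 Å. I do the same for path 2. N5-C2 at the transition state of path 2, 2.19 Å, and N3-C6, 2.17 Å, are about the same. N3-C6 and N5-C2 are about equally far along at the transition state of path 2.

Lengths alone leave me short, and I want bond orders too. Bond orders are Wiberg bond orders in the IAO basis, at B3LYP-D3(BJ)/def2-SVP. How far have the forming bonds come on each path? The mean share of their change in bond order that the two forming bonds have made at the transition state of path 1, 28%, and that at the transition state of path 2, 28%, are about the same. Where do the saddle points lie along their paths? The transition state is early in both paths. How evenly do the two bonds share the work? The synchronicity at the transition state of path 1, 0.89, is smaller than that at the transition state of path 2, 0.98.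

Now I turn to the products. The reaction energy in electronic energy between the separate, relaxed molecules of the two sides at ωB97M-V/def2-TZVP//B3LYP-D3(BJ)/def2-SVP in the gas phase on path 1, -62.8 kcal/mol, is higher than that on path 2, -66.3 kcal/mol.

I end on the barriers once more, with the functional of the geometries. The barrier in electronic energy above the separated molecules at B3LYP-D3(BJ)/def2-SVP in the gas phase on path 2, 5.9 kcal/mol, is lower than that on path 1, 7.8 kcal/mol.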